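`CCOC(=O)/[C:6]([CH:3]=[CH2:4])=[CH:9]/[CH:1]=[CH:10]\[CH3:2]>>CCOC(=O)[C:6](=[CH:3]/[CH3:4])/[CH:9]=[CH:1]\[CH:10]=[CH2:2]`

`FC(F)(F)c1cccc(/[C:6]([CH:3]=[CH2:4])=[CH:9]/[CH:1]=[CH:10]\[CH3:2])c1>>FC(F)(F)c1cccc([C:6](=[CH:3]/[CH3:4])/[CH:9]=[CH:1]\[CH:10]=[CH2:2])c1`

Read from left to right, both reactions drawn here are of one class: each is a [1,7]-sigmatropic hydrogen shift.

What stays the same in both: the carbon chain and the hydrogen that shifts. In the ethoxycarbonyl member and the 3-(trifluoromethyl)phenyl member alike, the reactant is an open chain of seven carbons, running C4, C3, C6, C9, C1, C10, C2, with three conjugated double bonds. C4 is a methylene end, C2 is a methyl end, and H2 is one of the three hydrogens on C2. In both reactions H2-C2 breaks and H2-C4 forms. Along the chain, C3-C4, C9-C6 and C10-C1 each drop to a single bond. C6-C3, C1-C9 and C2-C10 each rise to a double bond.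

The one group that changes is the one on C6. The ethoxycarbonyl member has an ester group there, attached through its carbonyl carbon. The 3-(trifluoromethyl)phenyl member has a benzene ring there, attached through a ring carbon, with the trifluoromethyl group meta to that attachment point. C6 is neither end of the hydrogen transfer and makes or breaks no bond to H2, though it is part of the chain of shifting double bonds. The group therefore sits further off from both ends: C6 is two bonds from C4 and four bonds from C2. Each product is again an open chain with three conjugated double bonds, now with a methyl end at C4 and a methylene end at C2, and the group still on C6.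

Both kinds of energy rest on the geometries computed at B3LYP-D3(BJ)/def2-SVP, and the harmonic frequencies are computed there too; every barrier below is computed at B3LYP-D3(BJ)/def2-SVP in the gas phase; the zero of both barriers is the reactant at its lowest located minimum; a gap is called only where it is larger than 1.0 kcal/mol; a free energy here means 298.15 K and an ideal gas at 1 atm for every molecule.

For the ethoxycarbonyl member the barrier in electronic energy is 20.7 kcal/mol, for the 3-(trifluoromethyl)phenyl member it is 21.8 kcal/mol; the gap is 1.1 kcal/mol, and the lower barrier is the ethoxycarbonyl member's.

The ethoxycarbonyl member's barrier stands at 20.2 kcal/mol and the 3-(trifluoromethyl)phenyl member's at 20.8 kcal/mol in free energy, a gap of 0.6 kcal/mol: too close to call.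

With the change of the kind of energy the ethoxycarbonyl member's barrier moves by -0.5 kcal/mol and the 3-(trifluoromethyl)phenyl member's by -1.0 kcal/mol; the gap, the 3-(trifluoromethyl)phenyl member's barrier less the ethoxycarbonyl member's, goes from +1.1 kcal/mol to +0.6 kcal/mol: a move of 0.5 kcal/mol.

With 164 pairs of 66 reactions of this class counted, by size, the median move is 0.7 kcal/mol for a barrier and 0.3 kcal/mol for a gap, and eight gaps of ten move by 0.7 kcal/mol or less; where the gap is called in electronic energy, in 102 pairs, the order holds in free energy in 79, turns in none and is too close to call in 23; this pair is among those counted.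

For a further pair of this class, the gap in free energy is usually found within 0.7 kcal/mol of the gap in electronic energy; a single barrier is another matter: its median move, 0.7 kcal/mol, is at least twice the gap's, 0.3 kcal/mol; none of these numbers says how accurate the harmonic treatment is.

Here the gap moves by 0.5 kcal/mol and so lies within the 0.7 kcal/mol that eight of ten keep; the order of the two is called in electronic energy and too close to call in free energy.

How often such an estimate holds was counted on some computed cases of the class; for further cases it may hold less often.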